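A: Start with the groups on the atoms that react: `C[C:1]1=[C:4](Br)[C:3](=O)[C:7](=[O:5])[N:9]1C>>C/[C:1]([C:4](Br)=[C:3]=O)=[N:9]\C.[C-:7]#[O+:5]`. N9 carries a methyl group, C1 next to it carries another, C4 carries the bromine, and C3 and C7 each carry a carbonyl oxygen, O5 being the one on C7.

B: What ring do these atoms make?

A: A five-membered ring, drawn with N9 bonded to C1 and C7, C1 double-bonded to C4, and C3 and C7 as two adjacent carbonyl carbons.

B: So C7 stands between N9 and C3, with O5 on it. What does the right-hand side do with that atom?

A: It takes C7 out of the ring: the products are `C/N=C(\C)C(Br)=C=O` and `[C-:7]#[O+:5]`. C7 and O5 leave as carbon monoxide.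

B: Which bonds have to go for that?

A: N9-C7 breaks and C7-C3 breaks, the two ring bonds at C7. No new bond forms.

B: That leaves N9 and C3 each short of a ring neighbour. What becomes of them?

A: N9-C1 rises to a double bond, and N9 ends as an imine nitrogen with its methyl group. C4-C1 drops to a single bond. C3-C4 rises to a double bond, which gives the ketene end, with C3 bearing its oxygen.

B: And O5?

A: C7-O5 rises to a triple bond in the carbon monoxide.

B: So the ring is gone, and an open chain runs from N9 through C1 and C4 to C3. How high is the barrier for this step?

A: No structure was relaxed in a solvent: each number there rests on single points at the gas-phase geometries and is set against the gas phase; energies are electronic, at B3LYP-D3(BJ)/def2-SVP, the barrier counted from the minimum at the reactant end of the path; 0.5 kcal/mol or less counts as about the same. In the calculation, the ring opening of `CC1=C(Br)C(=O)C(=O)N1C` has a barrier of 50.7 kcal/mol in the gas phase.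

B: The bromine stays on C4 on both sides of the arrow.

A: The conductor-like model raises the barrier by 6.4 kcal/mol in acetonitrile and raises it by 3.4 kcal/mol in toluene.

B: C1 holds its methyl group on both sides as well.

A: SMD raises the barrier by 8.3 kcal/mol in acetonitrile and raises it by 5.0 kcal/mol in toluene.

B: Between the conductor-like model and SMD the barrier differs most for acetonitrile: by 1.9 kcal/mol, SMD's being the higher.

A: Charges are IAO charges. The labelled atoms are the ring carbons C1, C3, C4 and C7, the ring nitrogen N9 and the carbonyl oxygen O5 on C7: N9-C7 breaks, C7-C3 breaks, N9-C1 rises to a double bond, C3-C4 rises to a double bond, C7-O5 rises to a triple bond, and C4-C1 drops to a single bond.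

B: Signs aside, the labelled atoms bear about as much charge at the transition state as at the reactant end of the path. Of every 100 steps computed alike whose labelled atoms bear about as much charge, signs aside, at the transition state, acetonitrile in the conductor-like model lowers the barrier in 51, leaves it about the same in 33 and raises it in 16: this step is one of the 16 with the higher barrier; in SMD acetonitrile raises this step's barrier.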